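Bonds to make and break in `C/[N:2]=[CH:8]/[CH:5]=[CH:9]\[O:4][C:1](=O)c1ccc(F)cc1>>C[N:2](/[CH:8]=[CH:5]\[CH:9]=[O:4])[C:1](=O)c1ccc(F)cc1`: N2-C1 forms, O4-C1 breaks. As drawn, from left to right, this step is a 1,5-shift of an acyl group from oxygen to nitrogen.

Left side, atom by atom. N2 carries a methyl group and a double bond to C8. C8 is singly bonded to C5, C5 is double-bonded to C9, and C9 is singly bonded to O4. O4 carries the acyl group through C1. The reactant is an open chain with an imine at one end and an enol ester at the other. C1 is the ester carbonyl carbon: besides O4 it holds its own carbonyl oxygen, which has no label, and a benzene ring with fluorine para to C1. C8, C5 and C9 each have one hydrogen. Across the N2-C8 double bond the methyl group and C5 stand trans; across the C5-C9 double bond C8 and O4 stand cis.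

Right side: N2 has three carbon neighbours, namely the methyl carbon, C8 and C1, and it is now an amide nitrogen. Along the chain, N2-C8 drops to a single bond, C8-C5 rises to a double bond, C5-C9 drops to a single bond and C9-O4 rises to a double bond. C9 ends the chain as an aldehyde carbon, with O4 as its carbonyl oxygen. Across the C8-C5 double bond N2 and C9 stand cis. The product is an open-chain enamide carrying an aldehyde.

One set of geometries, optimised at B3LYP-D3(BJ)/def2-SVP, serves both levels; by reaction energy is meant the difference between the reactant and the product, each at its lowest located minimum; the comparison is of electronic energies in the gas phase. This step's reaction energy reads -1.9 kcal/mol at B3LYP/def2-SVP and -5.9 kcal/mol at B3LYP-D3(BJ)/def2-SVP, a shift of -4.0 kcal/mol. In this class, with 156 steps counted, shifts run from -5.6 kcal/mol to -1.0 kcal/mol in eight cases of ten, with a median of -2.9 kcal/mol; this step, one of those counted, lies inside that span. With a further step of this class in hand, the reaction energy at B3LYP-D3(BJ)/def2-SVP is estimated as the one at B3LYP/def2-SVP less 2.9 kcal/mol, allowing 2.7 kcal/mol, that span's farthest reach from its median; what the margin covers is the shift's spread among the counted steps, not the error of either level. This step by the rule: -1.9 kcal/mol less 2.9 kcal/mol comes to -4.8 kcal/mol, against -5.9 kcal/mol at B3LYP-D3(BJ)/def2-SVP, 1.1 kcal/mol away, inside the margin.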